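What happens between the substrate and the cyclopentadiene in this step, with the diphenylsquaramide beside them?

Let us read the groups on the reacting atoms from the drawing: `[CH:8](/C(=O)c1oc2c(cccc2)n1)=[CH:9]\c1cccc(c1)Cl.[CH:6]1=[CH:3][CH:1]=[CH:5]C1.c1ccccc1Nc1c(c(=O)c1Nc1ccccc1)=O>>c1c([C@@H:9]2[C@@H:8](C(c3nc4c(o3)cccc4)=O)[C@@H:5]3C[C@H:6]2[CH:3]=[CH:1]3)cccc1Cl.c1c(Nc2c(Nc3ccccc3)c(c2=O)=O)cccc1`. In the substrate, C8 and C9 are joined by a double bond. C8 carries a carbonyl group, whose carbon also bears a benzoxazole ring, and C9 carries a phenyl ring with a chlorine on it. In the cyclopentadiene, C5 and C6 are both bonded to the methylene group of the ring. The ring has a double bond at C6-C3 and another at C1-C5, with the single bond C3-C1 between them. The diphenylsquaramide is drawn the same on both sides of the arrow, and none of its atoms is labelled as reacting.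

The drawing shows a Diels-Alder reaction of an unsaturated carbonyl compound with a squaramide beside it.

On the right of the arrow, C9-C6 and C8-C5 are new bonds. C8-C9, C6-C3 and C1-C5 each drop to a single bond, and C3-C1 turns into a double bond. The source of structures and energies is the neural network potential OrbMol v2. The potential imitates ωB97M-V with def2-TZVPD. A small network taught on like steps at the potential's target DFT level corrected geometries and energies alike.

Are the new bonds equally long at the saddle point? C8-C5 in the transition state, 2.54 Å, is longer than C9-C6, 1.97 Å. The product has C9-C6 of length 1.57 Å at the end of the path and C8-C5 measuring 1.58 Å at the path's product end.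

How far has each bond changed at the saddle point? Here, GFN2-xTB yielded the Wiberg bond orders. The new bonds appear as C9-C6 with a bond order of 0.46 at the saddle point and C8-C5 with a bond order of 0.17. The alkene of the substrate has C8-C9 with a bond order of 1.34. The ring of the cyclopentadiene has C6-C3 with a bond order of 1.36, C3-C1 with a bond order of 1.40 and C1-C5 with a bond order of 1.52.

What is the barrier, and where does the step finish? For the energies, gas-phase electronic energy is meant, measured from the minimum at the start of the path; at the reactant end the molecules form one complex. The calculation yields a 14.7 kcal/mol barrier. For the whole step it finds a -17.0 kcal/mol reaction energy from the first minimum to the last, where the products stay together as one complex. Only one starting arrangement and conformer of the partners was followed. A hydrogen bond that is not drawn joins a hydrogen on nitrogen of the diphenylsquaramide to a carbonyl oxygen (two bonds from C8) at all three points. The drawing leaves out a hydrogen bond from another hydrogen on nitrogen of the diphenylsquaramide to a carbonyl oxygen (two bonds from C8), present at all three points. The carbonyl group on the alkene lies under the diene (endo), and the other approach is not told here.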